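The bonds to account for are those of `[CH2:7]=[C:9](c1ccc(Nc2ccccc2N)cc1Cl)c1ccccc1C.C[N:8]([CH2:2])C>>c1cc(C)c([C:9](c2ccc(Nc3c(cccc3)N)cc2Cl)[CH2:7][CH2:2][N:8](C)C)cc1`: C7-C2 forms, and no bond is drawn as breaking. C7-C9 becomes a single bond. On the left C2 carries the unpaired electron and is bonded to N8. On the right C2 stands between C7 and N8, and the unpaired electron rests on C9. C9 bears two rings, one with a methyl group and one with a chlorine atom. The change drawn is an addition of a carbon radical to the methylene carbon of a vinyl arene.

How high is the barrier of this step? To which kind of energy does that number belong, and from which zero is it taken? The paragraphs below settle these questions one at a time.

What is the plain number? For that, the scale is gas-phase electronic energy, from the separate molecules, save where noted. The neural network potential OrbMol v2 produced both geometries and energies. This step has a barrier of 3.5 kcal/mol in electronic energy above the separate molecules. One initial conformer stands behind the barrier.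

What becomes of that number when the kind of energy changes? The next kind on hand is free energy, with its low modes treated after Grimme. That treatment places each vibration between an oscillator and a free rotor, and the softer the vibration, the closer to the rotor. The step then carries a barrier of 17.1 kcal/mol in free energy (1 atm, 298 K, low modes treated after Grimme) above the separated molecules. Free energy instead of electronic energy lifts the barrier from the separated molecules by 13.6 kcal/mol.

Which zero stands under the number? The two partners can be taken as separated molecules, or as a pair that has come together in one minimum, and each of these gives a zero of its own. Counting from the complex of both partners instead of the separate molecules adds 5.3 kcal/mol to the electronic barrier. The saddle point then carries a barrier of 8.8 kcal/mol in electronic energy above the complex of both partners. Beside it stands a barrier of 9.3 kcal/mol in free energy above the two partners' complex.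

Which energy separates the two sides of the drawn step? The step has a reaction energy of -21.0 kcal/mol in electronic energy between the minima at either end (from the complex, not from the separated molecules). The potential was fitted to ωB97M-V/def2-TZVPD. To match DFT on steps of this kind, the energy of the separated reactants was raised by four tenths of a kcal/mol.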